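Which bonds have to be made and broken in `[CH3:8][OH:4].CC(C)OC[C:3](C)=[O:2]>>[CH2:8]=[O:4].CC(C)OC[C@H:3](C)[OH:2]`: H8-C3, H4-O2, H8-C8, O4-H4?

The step drawn here, read from left to right, is an uncatalysed transfer of two hydrogens from an alcohol to a carbonyl group.

What are the two molecules? The alcohol is methanol, `[CH3:8][OH:4]`. Its carbon C8 bears O4 and three hydrogens, one of which is H8, and O4 bears H4. The carbonyl partner is a ketone, `CC(C)OC[C:3](C)=[O:2]`. Its carbon C3 has a double bond to O2 and bears two carbon groups: a methyl group and a methylene group. That methylene group is joined to an ether oxygen, and the ether oxygen carries an isopropyl group.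

Which atoms are involved in each change? H8 passes from carbon to carbon: H8-C8 breaks and H8-C3 forms. H4 passes from oxygen to oxygen: O4-H4 breaks and H4-O2 forms. Two bonds form and two break, and both hydrogens are transferred in the same step. The two carbon-oxygen bonds between the reacting atoms change their order in that step as well: C8-O4 rises to a double bond, and C3-O2 drops to a single bond. The methyl group, the methylene group, the ether oxygen and the isopropyl group appear in no bond change.

What is new in the products? One product is formaldehyde, `[CH2:8]=[O:4]`, in which C8 keeps its two remaining hydrogens. The other is a secondary alcohol with an ether group, `CC(C)OC[C@H:3](C)[OH:2]`. Its C3 now bears the former H8 and a hydroxyl group, and it is a stereocentre, drawn with one configuration.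

Geometries from B3LYP-D3(BJ)/def2-SVP; on them electronic energies in the gas phase, barriers from the separated molecules.

+5.5 kcal/mol: by so much this step's barrier moves from B3LYP-D3(BJ)/def2-SVP, 22.0 kcal/mol, to B3LYP-D3(BJ)/def2-TZVP, 27.5 kcal/mol.

For that change the class's median is +5.4 kcal/mol over 51 steps computed alike; eight of ten lie between +4.7 kcal/mol and +6.1 kcal/mol; this step lies inside that span.

The barrier at B3LYP-D3(BJ)/def2-SVP with the class's median added came within 0.7 kcal/mol of the barrier at B3LYP-D3(BJ)/def2-TZVP in eight of ten or more of these steps: allow for as much on a next step of the class.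

This step's own sum, 27.4 kcal/mol, misses its barrier at B3LYP-D3(BJ)/def2-TZVP by 0.1 kcal/mol: within the allowance; taken as it is, the barrier at B3LYP-D3(BJ)/def2-SVP misses that at B3LYP-D3(BJ)/def2-TZVP by 5.5 kcal/mol; this step is one of the 51 steps counted.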